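`O=[C:4]1[CH2:1][C:9](c2cccnc2)=[C:3](C(F)(F)F)[CH2:8][O:6]1`

C1-C4 and C8-O6 have to break, and these two cuts open the ring at two places. C1-C9 rises to a double bond, C3-C8 rises to a double bond, O6-C4 rises to a double bond, and C9-C3 drops to a single bond. No two atoms that start out unbonded end up joined.

The starting material is `O=[C:4]1[CH2:1][C:9](c2cccnc2)=[C:3](C(F)(F)F)[CH2:8][O:6]1`, a six-membered cyclic ester with five carbons and one oxygen in the ring. Going round it, C4 is the carbonyl carbon: it carries the unlabelled carbonyl oxygen and is bonded to the ring oxygen O6 and to the methylene carbon C1. C1 is bonded to C9, which carries a pyridyl group, attached through a ring carbon once removed from the pyridine nitrogen. C9 is double-bonded to C3, which carries the trifluoromethyl group. C3 is bonded to the second methylene carbon, C8, and C8 is bonded to O6. Both substituents therefore sit on the ring's one carbon-carbon double bond, each on its own alkene carbon, and each of those carbons has a methylene neighbour.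

Two molecules come out. One is `O=[C:4]=[O:6]`, carbon dioxide, made up of C4, O6 and the carbonyl oxygen. The other is the diene `FC(F)(F)[C:3]([C:9](c1cccnc1)=[CH2:1])=[CH2:8]`, whose four-carbon chain runs C8, C3, C9, C1. The two methylene carbons are now the ends of that chain, each still with its two hydrogens. The trifluoromethyl group stays on C3 and the pyridyl group stays on C9, so the two groups sit on the inner carbons of the diene, side by side on the central single bond. The pyridine ring and the three fluorines come through as drawn.

A card of this reaction's class is counted over 38 reactions that we have computed ourselves, each with a path that joins its two ends; each is, as drawn, a retro-hetero-Diels-Alder loss of carbon dioxide from a 3,6-dihydro-2-pyranone to a diene; all of them start from a 3,6-dihydro-2-pyranone with groups at positions 4 and 5, and have an aryl or hetaryl group as their varied group; the same holds of this reaction, which is not one of them. Energies are electronic energies at ωB97M-V/def2-TZVP//B3LYP-D3(BJ)/def2-SVP in the gas phase; a barrier counts from the minimum at the reactant end of the path. The card's median barrier, 44.5 kcal/mol, serves as the estimate for this reaction; eight of ten of the card's barriers lie between 43.0 kcal/mol and 48.5 kcal/mol. As an estimate for a member left out, the median of the others has a mean absolute error of 1.7 kcal/mol; for 71% of the members it lies within two kcal/mol. Computed for this reaction itself, the barrier is 43.6 kcal/mol. This barrier lies inside the span in which eight of ten of the card's barriers lie. At 0.9 kcal/mol too high, the estimate's miss is smaller than the card's mean error of 1.7 kcal/mol. At the saddle point, for C1-C4 the card's middle eight tenths run from 1.70 Å to 1.78 Å; the median of all, 1.75 Å, is the estimate; the calculated length, 1.76 Å, lies 0.01 Å from it; for C8-O6 the card's middle eight tenths run from 2.17 Å to 2.25 Å; the median of all, 2.22 Å, is the estimate; the calculated length, 2.19 Å, lies 0.03 Å from it. As judged by how far its bonds have changed, the saddle point is central.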